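Which bonds have to be made and broken in `C[C:7](=O)[O:2]/[CH:9]=[N:4]/c1cccc(C#N)c1>>C[C:7](=O)[N:4](c1cccc(C#N)c1)[CH:9]=[O:2]`? As drawn, from left to right, this step is a Mumm rearrangement.

N4-C7 forms and O2-C7 breaks, and C7 passes from O2 to N4. C9-O2 rises to a double bond, and C9-N4 drops to a single bond.

What is the starting molecule? An acetyl group sits on O2, and O2 is joined to C9, whose double bond runs to N4. C9 carries one hydrogen. N4 carries a phenyl ring with a cyano group meta to N4.

What stands at the carbon that changes partners? C7 carries a methyl group and a carbonyl oxygen. O2 and N4 are both bound to C9, with that one atom between them.

What is the product? It is an imide: N4 carries three carbon partners, namely C7 of the acetyl group, C9 of a formyl group and a carbon of the aryl ring. C9 now has O2 as its carbonyl oxygen.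

Barriers are heights above the reactant at its lowest located minimum; a solvent model enters by single points alone, on the geometries optimised in the gas phase; the barriers told here are electronic energies, all at B3LYP-D3(BJ)/def2-SVP. For this step the calculation gives a barrier of 18.5 kcal/mol in a conductor-like polarizable continuum model of acetonitrile and of 17.7 kcal/mol in the SMD (solvation model based on density) continuum model of acetonitrile, a shift of -0.8 kcal/mol with the change of model. Across the 155 steps counted in this class, the median of the shifts is -0.5 kcal/mol, and -0.8 kcal/mol to -0.3 kcal/mol is the span of eight in ten; this step, itself counted, lies at the lower edge of that span. With a further step of the class in view, take 0.5 kcal/mol off the value in the conductor-like model of acetonitrile, and the result estimates that step's barrier in the SMD model of acetonitrile, plus or minus 0.3 kcal/mol, the span's greatest distance from the median; the margin is on the shift alone, not on how true either model is; more than half of the median shift is margin here (0.3 kcal/mol of 0.5 kcal/mol): the direction carries to a further step, the size much less so. Carried out on this step, the rule gives 18.5 kcal/mol less 0.5 kcal/mol, that is 18.0 kcal/mol; the calculation in the SMD model of acetonitrile gives 17.7 kcal/mol, a distance of 0.3 kcal/mol, inside the margin; had nothing been taken off, 0.8 kcal/mol would lie between the two.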